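`C[B:7](C)[O:2][C:1](c1cccc(F)c1)=[CH2:3].[CH2:9]=[O:6]`

C3-C9, B7-O6 and O2-B7: are those the bonds that have to be made and broken in `C[B:7](C)[O:2][C:1](c1cccc(F)c1)=[CH2:3].[CH2:9]=[O:6]>>C[B:7](C)[O:6][CH2:9][CH2:3][C:1](c1cccc(F)c1)=[O:2]`?

Yes, those are the three bonds, as drawn. As drawn, from left to right, this step is an aldol addition of a boron enolate to an aldehyde over a ring of six in which boron passes from the enolate's oxygen to the aldehyde's.

Start with the left side. The enolate is `[CH2:3]=[C:1]([O:2][B:7](C)C)c1cccc(F)c1`. Its C1 has a double bond to the methylene carbon C3 and a single bond to O2, and C1 also carries a phenyl ring with a fluorine in the meta position. O2 is bonded to B7, and B7 carries two methyl groups, which gives boron three neighbours in all. The aldehyde is formaldehyde, `[CH2:9]=[O:6]`, in which C9 bears two hydrogens and a double bond to O6.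

The right side is one molecule, `C[B:7](C)[O:6][CH2:9][CH2:3][C:1](=[O:2])c1cccc(F)c1`. It is an aryl ketone, and its chain runs from the carbonyl carbon C1 through the two methylene groups C3 and C9 to O6, which ends in the dimethylboryl group.

Now take the changes bond by bond. C3-C9 is the new carbon-carbon bond, joining the methylene end of the enolate to the carbon of the aldehyde. B7-O6 is the new boron-oxygen bond. O2-B7 is lost, and O2 then has C1 as its one neighbour. C1-O2 rises to a double bond, the carbonyl of the ketone. C3-C1 drops to a single bond. O6-C9 drops to a single bond as well. The ring of six consists of B7, O2, C1, C3, C9 and O6.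

Electronic energies in the gas phase are used throughout; a reaction energy is the difference between the separate, relaxed molecules of the two sides; the geometries come from B3LYP-D3(BJ)/def2-SVP and stay the same at both levels. This step's reaction energy is -34.6 kcal/mol at M06-2X/def2-TZVP and -34.7 kcal/mol at ωB97M-V/def2-TZVP: a shift of -0.1 kcal/mol. Over 54 counted steps of this class, the median shift is -0.7 kcal/mol and eight of ten fall between -1.0 kcal/mol and -0.2 kcal/mol; among those counted, this step lies over that span. With a further step of this class in hand, the class's rule gives its reaction energy at ωB97M-V/def2-TZVP as the one at M06-2X/def2-TZVP less 0.7 kcal/mol, with a margin of 0.5 kcal/mol, that span's farthest reach from its median; that margin is on the change of level alone. For this step the rule yields -34.6 kcal/mol less 0.7 kcal/mol, that is -35.3 kcal/mol; the calculation at ωB97M-V/def2-TZVP has -34.7 kcal/mol, a gap of 0.6 kcal/mol, outside the margin.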